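The dipole `CC(C)/[CH:2]=[S+:9]/[O-:1]` carries an isopropyl group on C2, has S9 as its middle atom and ends in O1. Its partner `[CH2:7]=[C:6](C)c1ccco1` carries a methyl group and a 2-furyl group on C6, and its other alkene carbon, C7, is a methylene end. In the ethyl member the partner is `[CH2:7]=[C:6](C)CC`, and an ethyl group stands on C6 in place of the 2-furyl group. The reaction of the 2-furyl member is drawn as `CC(C)/[CH:2]=[S+:9]/[O-:1].C[C:6](c1ccco1)=[CH2:7]>>CC(C)[C@@H:2]1[S:9][O:1][C@:6](C)(c2ccco2)[CH2:7]1`. C2-C7 forms, O1-C6 forms, and a ring of five atoms closes with S9 in it. The group that differs sits on C6 itself, an atom that gains a bond to O1.

The forecaster reasoned that C2-C7 would form ahead of O1-C6. It expected C6 to carry a share of electron deficiency or odd-electron character at the saddle point. The forecaster judged that an ethyl group would donate a little and do nothing more. A 2-furyl group in conjugation with the alkene should spread that character into the furan ring. The forecaster thought that this would outweigh the conjugation already present in the reactant alkene. It expected the 2-furyl member to have the lower barrier, and it guessed a size for the gap.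

Energies are given in electronic energy at ωB97M-V/def2-TZVP//B3LYP-D3(BJ)/def2-SVP in the gas phase, unless something else is named, and a barrier is counted from the separated molecules. On the order of the two members, the blind forecast that the 2-furyl member would have the lower barrier holds: the barrier in electronic energy above the separated molecules at ωB97M-V/def2-TZVP//B3LYP-D3(BJ)/def2-SVP in the gas phase for the 2-furyl member, 12.8 kcal/mol, is lower than that for the ethyl member, 17.0 kcal/mol. As computed, the barrier in electronic energy above the separated molecules at ωB97M-V/def2-TZVP//B3LYP-D3(BJ)/def2-SVP in the gas phase of the 2-furyl member lies 4.2 kcal/mol below that of the ethyl member. The blind forecast of 3.5 kcal/mol for the gap by which the 2-furyl member would lie below the other, both barriers taken in electronic energy above the separated molecules at ωB97M-V/def2-TZVP//B3LYP-D3(BJ)/def2-SVP in the gas phase, came out 0.7 kcal/mol too small, which counts as a hit.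

The charges are IAO charges and the bond orders are of Wiberg's kind, in the IAO basis, at B3LYP-D3(BJ)/def2-SVP. The new bond at C6 is O1-C6. The share of its change in bond order that O1-C6 has made at the transition state of the 2-furyl member, 11%, is smaller than that at the transition state of the ethyl member, 25%. At the other new bond, C2-C7, the share of its change in bond order that C2-C7 has made at the transition state of the ethyl member, 39%, is smaller than that at the transition state of the 2-furyl member, 45%. Within the 2-furyl member, at the transition state of the 2-furyl member, C2-C7 is further along than O1-C6. Along the path, the transition state is early in both members. The four atoms that gain bonds carry charges as well. At the ends of the dipole, the charge on C2 at the transition state of the 2-furyl member, -0.30 e, is more negative than that at the transition state of the ethyl member, -0.26 e, and the charge on O1 at the transition state of the 2-furyl member, -0.81 e, is more negative than that at the transition state of the ethyl member, -0.76 e. On the alkene carbons, the charge on C7 at the transition state of the ethyl member, -0.31 e, is more negative than that at the transition state of the 2-furyl member, -0.27 e, and the charge on C6 at the transition state of the 2-furyl member, 0.04 e, is more negative than that at the transition state of the ethyl member, 0.11 e. Each member ends in its own five-membered ring, and the reaction energy in electronic energy between the separate, relaxed molecules of the two sides at ωB97M-V/def2-TZVP//B3LYP-D3(BJ)/def2-SVP in the gas phase for the ethyl member, -38.2 kcal/mol, is lower than that for the 2-furyl member, -34.0 kcal/mol.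

Does the progress of O1-C6 at the transition state go along with the barrier here? In this pair the lower barrier in electronic energy above the separated molecules at ωB97M-V/def2-TZVP//B3LYP-D3(BJ)/def2-SVP in the gas phase goes with the smaller share of its change in bond order that O1-C6 has made at the transition state.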